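`C/[CH:5]=[CH:4]/[CH:7]=[CH:9]/C=O.FC[CH:8]=[O:1]>>C[C@@H:5]1[CH:4]=[CH:7][C@H:9](C=O)[C@H:8](CF)[O:1]1`

`CO/[CH:9]=[CH:7]/[CH:4]=[CH:5]/C.FC[CH:8]=[O:1]>>CO[C@H:9]1[CH:7]=[CH:4][C@@H:5](C)[O:1][C@H:8]1CF`

The pair shown is made of two reactions of a single class: each time, from left to right as drawn, a hetero-Diels-Alder reaction of a diene with a heterodienophile.

The formyl member and the methoxy member share one molecule on the left-hand side: an aldehyde whose carbonyl carbon C8 carries a fluoromethyl group and is double-bonded to O1. The second molecule on that side is, in each member, an open chain with the four carbons C5, C4, C7 and C9 in a row, double bonds at C4-C5 and C9-C7, and a methyl group on C5. The right-hand side of each member is a single molecule, a six-membered ring of O1, C5, C4, C7, C9 and C8. This ring has two bonds that the left-hand side lacks: C9-C8 forms and C5-O1 forms. C7-C4 rises to a double bond, and C9-C7, C4-C5 and C8-O1 each drops to a single bond. The one group that is changed sits on C9, an atom whose bonds change, on both sides of the reaction: a formyl group in the formyl member, a methoxy group bound through its oxygen in the methoxy member. On the right-hand side, C9 is the ring carbon bonded to C8, and the group is outside the ring.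

Structures are not part of the comparison: reactants and products are those optimised at B3LYP-D3(BJ)/def2-SVP for both levels; lower means more negative or less positive, and a lower member is named only where the two differ by more than 1.0 kcal/mol; only the level changes; the reaction energies stay electronic and in the gas phase; either member's reaction energy is a difference between the separate, relaxed molecules of the two sides: right-hand side less left-hand side.

At B3LYP-D3(BJ)/def2-SVP the reaction energy of the formyl member is -23.2 kcal/mol and that of the methoxy member -23.4 kcal/mol, 0.2 kcal/mol from each other: no lower member is named.

Taken at B3LYP-D3(BJ)/def2-TZVP, the reaction energy is -14.7 kcal/mol in the formyl member's case and -16.5 kcal/mol in the methoxy member's; the two differ by 1.8 kcal/mol, with the methoxy member the lower.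

On paper, the methoxy member's reaction forwards and the formyl member's backwards add up to an exchange, whose energy is the methoxy member's reaction energy less the formyl member's.

Putting B3LYP-D3(BJ)/def2-TZVP in place of B3LYP-D3(BJ)/def2-SVP shifts the formyl member's reaction energy by +8.5 kcal/mol and the methoxy member's by +6.9 kcal/mol; the difference reads -0.2 kcal/mol at B3LYP-D3(BJ)/def2-SVP and -1.8 kcal/mol at B3LYP-D3(BJ)/def2-TZVP and so changes by 1.6 kcal/mol.

For 1,499 counted pairs from 1,358 reactions of the class, 0.5 kcal/mol is the median size of a difference's change, 7.2 kcal/mol that of a reaction energy's shift; in eight pairs out of ten the change is 1.1 kcal/mol or less; ranking is possible at B3LYP-D3(BJ)/def2-SVP for 1,075 pairs: at B3LYP-D3(BJ)/def2-TZVP the ranking comes out the same in 990, opposite in 3, too close to call in 82; this pair was itself counted for the class.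

In the case of one more pair from this class, estimate the difference at B3LYP-D3(BJ)/def2-TZVP by the one at B3LYP-D3(BJ)/def2-SVP; eight times out of ten the two lie within 1.1 kcal/mol; the lower member stays the lower in 990 of 1,075 pairs that can be ranked; single reaction energies are shifted at least twice as much, 7.2 kcal/mol against 0.5 kcal/mol in the median; the accuracy of either level is not what these counts test.

Held against that rule, this pair's difference changes by 1.6 kcal/mol, outside the rule's 1.1 kcal/mol; and a ranking is possible at B3LYP-D3(BJ)/def2-TZVP (the methoxy member lower) but not at B3LYP-D3(BJ)/def2-SVP.

How often such an estimate holds was counted on some computed cases of the class; for further cases it may hold less often.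

The reaction energies are better taken from ωB97M-V/def2-TZVP, which on the same geometries gives -25.0 kcal/mol for the formyl member and -25.6 kcal/mol for the methoxy member. By those values the two reaction energies are too close to rank.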